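`O=[N+]([O-])/[CH:5]=[CH:3]/[CH:1]=[CH2:6].C[C:9](C)=[CH:4]C=O`

Six atoms make up the ring in which the bonds change at the saddle point: C6, C1, C3, C5, C4 and C9. The step as drawn is `O=[N+]([O-])/[CH:5]=[CH:3]/[CH:1]=[CH2:6].C[C:9](C)=[CH:4]C=O>>C[C:9]1(C)[CH2:6][CH:1]=[CH:3][C@@H:5]([N+](=O)[O-])[C@H:4]1C=O`.

As drawn, from left to right, this step is a Diels-Alder reaction.

What can be read off the structures? In the chain of `[CH2:6]=[CH:1]/[CH:3]=[CH:5]/[N+](=O)[O-]`, C5 carries the nitro group and C6 is the methylene end. In `C[C:9](C)=[CH:4]C=O`, C9 carries two methyl groups and C4 carries the formyl group. Two new bonds form, C6-C9 and C5-C4, and they close the ring of `C[C:9]1(C)[CH2:6][CH:1]=[CH:3][C@@H:5]([N+](=O)[O-])[C@H:4]1C=O`. C1-C3 rises to a double bond. C6-C1 drops to a single bond, C3-C5 drops to a single bond and C9-C4 drops to a single bond.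

Where do the structures of the path come from? The saddle point, which is endo and has the formyl group s-cis to the C9-C4 double bond, and the minima on both sides were optimised at B3LYP-D3(BJ)/def2-SVP. Every other level in this account is a single point on those geometries.

How high is the barrier at the geometry's own level, and what does the whole step release? Unless the sentence names something else, read every energy as electronic energy at B3LYP-D3(BJ)/def2-SVP in the gas phase and every barrier as measured from the separated molecules. The calculation gives a barrier of 14.8 kcal/mol in electronic energy above the separated molecules at B3LYP-D3(BJ)/def2-SVP in the gas phase. For the whole step it gives a reaction energy that comes to -36.8 kcal/mol in electronic energy between the separate, relaxed molecules of the two sides at B3LYP-D3(BJ)/def2-SVP in the gas phase.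

What stands at B3LYP-D3(BJ)/6-31G(d), where the name differs in the basis set alone? On those geometries the calculation has a barrier of 14.9 kcal/mol in electronic energy above the separated molecules at B3LYP-D3(BJ)/6-31G(d)//B3LYP-D3(BJ)/def2-SVP in the gas phase. Its figure for the whole step is a reaction energy that comes to -35.5 kcal/mol in electronic energy between the separate, relaxed molecules of the two sides at B3LYP-D3(BJ)/6-31G(d)//B3LYP-D3(BJ)/def2-SVP in the gas phase. From B3LYP-D3(BJ)/def2-SVP to B3LYP-D3(BJ)/6-31G(d)//B3LYP-D3(BJ)/def2-SVP the barrier, counted from the separated molecules, moves by 0.1 kcal/mol: the two values count as about the same; both barriers are in electronic energy in the gas phase.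

What stands at B3LYP/def2-SVP, which keeps the basis set of the geometry's own level? Here the saddle point lies at a barrier of 27.8 kcal/mol in electronic energy above the separated molecules at B3LYP/def2-SVP//B3LYP-D3(BJ)/def2-SVP in the gas phase. The two ends of the step are separated by a reaction energy that comes to -24.4 kcal/mol in electronic energy between the separate, relaxed molecules of the two sides at B3LYP/def2-SVP//B3LYP-D3(BJ)/def2-SVP in the gas phase. From B3LYP-D3(BJ)/def2-SVP to B3LYP/def2-SVP//B3LYP-D3(BJ)/def2-SVP the barrier, counted from the separated molecules, rises by 13.0 kcal/mol; both barriers are in electronic energy in the gas phase.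

Two other names remain, each with a basis set of its own. What does M06-2X/6-311+G(d,p) give? On the same geometries the calculation comes to a barrier of 17.3 kcal/mol in electronic energy above the separated molecules at M06-2X/6-311+G(d,p)//B3LYP-D3(BJ)/def2-SVP in the gas phase. The step as a whole has a reaction energy that comes to -42.2 kcal/mol in electronic energy between the separate, relaxed molecules of the two sides at M06-2X/6-311+G(d,p)//B3LYP-D3(BJ)/def2-SVP in the gas phase. From B3LYP-D3(BJ)/def2-SVP to M06-2X/6-311+G(d,p)//B3LYP-D3(BJ)/def2-SVP the barrier, counted from the separated molecules, rises by 2.5 kcal/mol; both barriers are in electronic energy in the gas phase.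

And what does ωB97M-V/def2-TZVP give for the same structures? This level places the saddle point at a barrier of 20.9 kcal/mol in electronic energy above the separated molecules at ωB97M-V/def2-TZVP//B3LYP-D3(BJ)/def2-SVP in the gas phase. For the step it has a reaction energy that comes to -41.3 kcal/mol in electronic energy between the separate, relaxed molecules of the two sides at ωB97M-V/def2-TZVP//B3LYP-D3(BJ)/def2-SVP in the gas phase. From B3LYP-D3(BJ)/def2-SVP to ωB97M-V/def2-TZVP//B3LYP-D3(BJ)/def2-SVP the barrier, counted from the separated molecules, rises by 6.1 kcal/mol; both barriers are in electronic energy in the gas phase.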